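In `C[C:9]#[N+:8][CH2-:7].C[C:4](C)=[CH:5]C1OCCO1>>C[C:9]1=[N:8][CH2:7][C@H:5](C2OCCO2)[C:4]1(C)C`, a methyl group sits on C9 of the nitrile ylide and two methyl groups sit on C4 of the alkene, while C5 carries one hydrogen and a saturated five-membered ring with two oxygen atoms, attached through the carbon between those oxygens. The step drawn here, read from left to right, is a 1,3-dipolar cycloaddition of a nitrile ylide to an alkene. In the ylide, C9 is triple-bonded to N8, which bears the formal positive charge, and N8 is singly bonded to C7, a methylene end with the formal negative charge. In the alkene, the double bond joins C4 and C5. Two bonds form between the molecules: C9-C4 joins the methyl-bearing end of the ylide to the dimethyl carbon of the alkene, and C7-C5 joins the methylene end to the carbon that bears the oxygen ring. C4-C5 drops to a single bond. New in the product is a five-membered ring of C9, N8, C7, C5 and C4 with no formal charges: C9 now has a double bond to N8, C4 is a quaternary carbon, C7 is a ring methylene, and C5 is a stereocentre drawn with one defined configuration. In this class two molecules meet at the saddle point; its barriers here are measured from the separated molecules, at B3LYP-D3(BJ)/def2-SVP, on that level's own geometries and harmonic frequencies, each gas ideal at 1 atm, 298.15 K. Zero-point energy, thermal enthalpy and entropy all change on the way up; the first two changes, and minus the temperature times the third, make the electronic barrier a free energy of activation. On this step a correction of +13.6 kcal/mol links the electronic barrier, 3.2 kcal/mol, to the barrier in free energy, 16.8 kcal/mol. Taken alone the entropy term amounts to +13.1 kcal/mol; joining two freely moving molecules into one unit at the saddle point trades translation and rotation for vibration. With 250 of the class's steps counted the median correction is +13.2 kcal/mol; four in five range from +12.6 kcal/mol to +13.9 kcal/mol; the step told here lies inside that range. Add 13.2 kcal/mol to a further step's electronic barrier to estimate its barrier in free energy; of the class's counted steps at least four in five lay within the margin, 0.7 kcal/mol. For this step the sum is 16.4 kcal/mol, the computed barrier 16.8 kcal/mol: a gap of 0.4 kcal/mol, inside the margin.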